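What is the barrier of this step, and does that word stand for one single number?

Start with the reactant, `CN(C)C(=O)[C@@H]1C[C@H:3]2[CH:2]=[N:6][C@:9]1(C)[N:8]=[N:7]2`, and look at what sits on the reacting atoms. C9 carries a methyl group and is bonded to N6 and N8, and the ring carbon beside it carries the dimethylamide group. C3 carries a single hydrogen and is bonded to N7, C2 and a ring methylene. The molecule is therefore a bicycle with C3 and C9 as bridgeheads, linked by three two-atom bridges: the azo pair N7 and N8, the double-bonded pair C2 and N6, and the two saturated ring carbons. The step as drawn is `CN(C)C(=O)[C@@H]1C[C@H:3]2[CH:2]=[N:6][C@:9]1(C)[N:8]=[N:7]2>>CN(C)C(=O)[C@@H]1C[CH:3]=[CH:2][N:6]=[C:9]1C.[N:7]#[N:8]`.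

As drawn, from left to right, this step is a retro-Diels-Alder loss of dinitrogen from the bicyclic adduct of an azine and an alkene.

Reading across the two sides, C9-N8 breaks and N7-C3 breaks, and N7 and N8 leave as dinitrogen. In the six-membered ring that stays behind, C3-C2 rises to a double bond, C9-N6 rises to a double bond and C2-N6 drops to a single bond.

What height should you look for from these structures alone? The forecaster reasoned that the leaving dinitrogen would be enormously stabilized. It thought that both breaking bonds were long and weak. The forecaster expected the barrier to be low. The forecaster reasoned that the triple bond of dinitrogen should pull the reaction strongly downhill. The new carbon-carbon double bond should add to that push. It expected a very negative reaction energy.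

Now for the number, which needs a convention. Barriers are counted from the reactant at its lowest located minimum; unless something else is named they are given in electronic energy, in the gas phase, at ωB97M-V/def2-TZVP//B3LYP-D3(BJ)/def2-SVP. The calculation arrives at a barrier of 10.3 kcal/mol in electronic energy above the reactant at its lowest located minimum at ωB97M-V/def2-TZVP//B3LYP-D3(BJ)/def2-SVP in the gas phase. The blind forecast of 16.0 kcal/mol for the barrier in electronic energy above the reactant at its lowest located minimum at ωB97M-V/def2-TZVP//B3LYP-D3(BJ)/def2-SVP in the gas phase came out 5.7 kcal/mol too high.

You asked whether that is the only number, so let us change the level of theory. With the saddle point and the minima on both sides kept as optimised at B3LYP-D3(BJ)/def2-SVP, the barrier in electronic energy above the reactant at its lowest located minimum in the gas phase comes to 6.8 kcal/mol at B3LYP-D3(BJ)/def2-SVP, 5.5 kcal/mol at B3LYP-D3(BJ)/def2-TZVP, 9.1 kcal/mol at M06-2X/6-311+G(d,p), 11.6 kcal/mol at ωB97X-D/def2-SVP and 10.3 kcal/mol at ωB97M-V/def2-TZVP. Taking the levels in turn, set against B3LYP-D3(BJ)/def2-SVP, B3LYP-D3(BJ)/def2-TZVP//B3LYP-D3(BJ)/def2-SVP lowers the barrier, counted from the reactant at its lowest located minimum, by 1.3 kcal/mol, both in electronic energy in the gas phase. Next, set against B3LYP-D3(BJ)/def2-SVP, M06-2X/6-311+G(d,p)//B3LYP-D3(BJ)/def2-SVP raises the barrier, counted from the reactant at its lowest located minimum, by 2.3 kcal/mol, both in electronic energy in the gas phase. Then, set against B3LYP-D3(BJ)/def2-SVP, ωB97X-D/def2-SVP//B3LYP-D3(BJ)/def2-SVP raises the barrier, counted from the reactant at its lowest located minimum, by 4.8 kcal/mol, both in electronic energy in the gas phase.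

And what does a continuum solvent do to the barrier? Going from the gas phase to a conductor-like polarizable continuum model of acetonitrile at B3LYP-D3(BJ)/def2-SVP, in electronic energy, raises the barrier, counted from the reactant at its lowest located minimum, by 2.0 kcal/mol. With the other acetonitrile model, going from the gas phase to the SMD (solvation model based on density) continuum model of acetonitrile at B3LYP-D3(BJ)/def2-SVP, in electronic energy, raises the barrier, counted from the reactant at its lowest located minimum, by 2.3 kcal/mol. For toluene, going from the gas phase to a conductor-like polarizable continuum model of toluene at B3LYP-D3(BJ)/def2-SVP, in electronic energy, raises the barrier, counted from the reactant at its lowest located minimum, by 1.1 kcal/mol.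

Finally, where does the step lead? The calculation shows a reaction energy in electronic energy between the minima at the two ends of the path at B3LYP-D3(BJ)/def2-SVP in the gas phase that comes to -36.1 kcal/mol. The path has a reaction energy in electronic energy between the minima at the two ends of the path at ωB97M-V/def2-TZVP//B3LYP-D3(BJ)/def2-SVP in the gas phase that comes to -37.9 kcal/mol. The step has a reaction energy in electronic energy between the separate, relaxed molecules of the two sides at ωB97M-V/def2-TZVP//B3LYP-D3(BJ)/def2-SVP in the gas phase that comes to -35.9 kcal/mol. The blind forecast of -55.0 kcal/mol for the reaction energy in electronic energy between the separate, relaxed molecules of the two sides at ωB97M-V/def2-TZVP//B3LYP-D3(BJ)/def2-SVP in the gas phase came out 19.1 kcal/mol too low.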